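Let us put on the board what the forecaster could see, and what not. It could see the two reactants, `C=[CH:4]C` and `[H]/N=[CH:5]\[NH:3]N`, the two products, `C=[C:4](C)[NH:3]N` and `N=[CH2:5]`, and the list of bonds that change. It saw no geometry of the saddle point and no energy.

We read the drawing ourselves. C4 is the middle carbon of the alkene and carries H4 and a methyl group. C5 is doubly bonded to one nitrogen and singly bonded to N3, and N3 carries an amino group. Between the two sides, C4-H4 breaks and N3-C5 breaks, while H4-C5 forms and C4-N3 forms. The four reacting atoms make a ring of four at the transition state.

Now the forecaster's reasoning. It reasoned that a ring of four atoms would force poor angles at the hydrogen, the carbons and the nitrogen. The forecaster argued that so small a ring would offer no stabilising delocalisation of the electrons. It thought the vinylic bond to H4 would be a strong one to give up. The forecaster judged that cutting N3 away from C5 would cost some conjugation, and that the growing bond from H4 to C5 would repay it only gradually. From all this it expected the kind of barrier that it thought usual for uncatalysed four-centre exchanges. The forecaster reasoned that the bonds traded would be of roughly equal worth, and it concluded that the two sides should lie close in energy. With such a balance it expected a central transition state, with all four bonds partly changed. The new bond from C4 to N3 should then be long, and the hydrogen should be roughly shared between C4 and C5.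

The RGD1 data set gives the saddle point and the energies: electronic energies at B3LYP-D3/TZVP in the gas phase, each side as the set optimised it, each molecule on its own. Ours, on the set's geometries, are the bond orders (Wiberg, IAO basis) and the IAO charges, at B3LYP-D3(BJ)/def2-SVP. The set assigned the saddle point to this reaction with a trained classifier, and it reports no path followed from it at a DFT level.

We begin with the geometry of the ring of reacting atoms. For the migrating hydrogen the optimised saddle point has C4-H4 at 1.33 Å at the transition state and H4-C5 at 1.55 Å. On that forming bond to hydrogen: the forecast of 1.50 Å for H4-C5 came out 0.05 Å too short, which counts as a hit. Turning to the heavy atoms, we find N3-C5 at 1.63 Å and C4-N3 at 1.55 Å. The forecast of 2.00 Å for C4-N3 came out 0.45 Å too long.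

Next we ask how much bonding sits in these contacts. For the two forming bonds, the bond order of C4-N3 at the transition state, 0.84, is larger than that of H4-C5, 0.31. For the two breaking bonds, the bond order of C4-H4 at the transition state, 0.51, is smaller than that of N3-C5, 0.71. Expressed as shares of each bond's change, C4-N3 has made 76% of its change in bond order at the transition state, and H4-C5 has made 33% of its change in bond order. On the breaking side, C4-H4 has made 46% of its change in bond order, and N3-C5 has made 39% of its change in bond order. Over the whole ring, the four forming and breaking bonds have made 49% of their change in bond order on average. As to where the saddle point stands between the two sides, the blind forecast that the transition state would be central holds: this is a central transition state.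

That leaves the energies. Between the two sides the calculation finds an 11.6 kcal/mol reaction energy. At this level, that is further uphill than the forecaster's guess that the two sides would lie close in energy. For the way back there is a reverse barrier above the separate products that comes to 75.5 kcal/mol. In the forward direction we write on the board a barrier above the separate reactants that comes to 87.1 kcal/mol. Against that height, the blind forecast of 60.0 kcal/mol for the barrier came out 27.1 kcal/mol too low.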